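`C[C:2](N)=[O:6].N/[CH:8]=[CH:7]\N`

Two bonds have to be made, C2-C7 and O6-C8, and no bond of either partner is cut outright. The carbonyl partner is `C[C:2](N)=[O:6]`: C2 carries a methyl group and an amino group and is doubly bonded to O6. The alkene partner is `N/[CH:8]=[CH:7]\N`: C7 and C8 are joined by a double bond, and each of them carries one amino group and one hydrogen. In the product `C[C:2]1(N)[O:6][CH:8](N)[CH:7]1N` the four labelled atoms make up a ring in which C2 is joined to O6 and C7, and C8 to O6 and C7. Within that ring C2-O6 drops to a single bond, and C7-C8 drops to a single bond as well. The reacting atoms thus form a ring of four atoms at the transition state, three carbons and one oxygen.

The drawn structures leave several things open. Do the carbon-carbon bond and the carbon-oxygen bond close in the same motion, or does one of them wait for the other? Where on the way does the transition state lie? How high is the climb to it?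

Two conventions are needed to follow the path. For the energies, what follows is electronic energy at B3LYP-D3(BJ)/def2-SVP in the gas phase wherever nothing else is named, with each barrier counted from the complex of the two partners. For the bonds, bond orders are Wiberg bond orders in the IAO basis.

The walk begins at the reactant end, and the things to look at there are the two gaps that must close, one between the carbonyl carbon and C7, the other between the carbonyl oxygen and C8. The calculation gives a point close to that end: at 3% of the stretch of the path in which the bonds change the electronic energy at B3LYP-D3(BJ)/def2-SVP in the gas phase is 24.0 kcal/mol above the complex of the two partners, with C2-C7 at 2.31 Å (bond order 0.10), O6-C8 at 2.66 Å (0.02).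

The next thing to watch is the sequence of the two ring closures. As for that sequence, along the path O6-C8 lags behind C2-C7. In terms of position, C2-C7 reaches half of its change at 29% of the stretch of the path in which the bonds change, whereas O6-C8 reaches half of its change at 64% of that stretch. Does the change fall apart into separate episodes? According to the calculation, along the path the bonds change in one stage.

The top of the profile has to be placed on the same scale. The calculation finds that the transition state comes at 41% of the stretch of the path in which the bonds change. At that geometry the climb comes out as a 50.1 kcal/mol barrier in electronic energy above the complex of the two partners at B3LYP-D3(BJ)/def2-SVP in the gas phase. A single-point energy on the same geometry gives a 47.0 kcal/mol barrier in electronic energy above the complex of the two partners at ωB97M-V/def2-TZVP//B3LYP-D3(BJ)/def2-SVP in the gas phase.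

Beyond the top, what remains to be inspected is the four-membered ring itself, and above all the contact between O6 and C8. Near the product end of the stretch the calculation shows the ring in this state: at 99% of the stretch of the path in which the bonds change the electronic energy at B3LYP-D3(BJ)/def2-SVP in the gas phase is 24.5 kcal/mol above the complex of the two partners, with C2-C7 at 1.53 Å (bond order 0.95), O6-C8 at 1.59 Å (0.79).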